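`CC(=O)/[CH:1]=[N+:8](/C)[O-:7].CO[CH:5]=[CH2:3]`

Start with the ring of atoms in which the bonds change: C1, N8, O7, C3 and C5. At the saddle point these five reacting atoms close a ring, in an endo arrangement, with the acetyl carbonyl group s-trans to the C1-N8 double bond. Where do they come from? Three of them belong to `CC(=O)/[CH:1]=[N+:8](/C)[O-:7]`, where C1 carries the acetyl group, N8 carries a methyl group and a formal positive charge, and O7 carries the formal negative charge. The other two belong to `CO[CH:5]=[CH2:3]`, where C5 bears the methoxy group and C3 is the methylene end.

Now read the product, `CO[C@H:5]1[C@H:1](C(C)=O)[N:8](C)[O:7][CH2:3]1`. Which bonds are new? C1-C5 forms, joining the carbon with the acetyl group to the carbon with the methoxy group, and O7-C3 forms at the methylene end. C1-N8 drops to a single bond, and C5-C3 drops to a single bond as well. Both formal charges are gone in the product as drawn.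

You have the step; next you need a word on how its energies are counted. The saddle point and the minima on both sides were optimised at B3LYP-D3(BJ)/def2-SVP, and each of the other levels is a single point on those geometries. Here is the convention: unless something else is named, an energy here is an electronic energy at B3LYP-D3(BJ)/def2-SVP in the gas phase, and a barrier is counted from the separated molecules.

How high is the barrier at each level, and how much energy is set free? Take the barrier to begin with: on the geometries optimised at B3LYP-D3(BJ)/def2-SVP, the saddle point's and those of the minima on both sides, the barrier in electronic energy above the separated molecules in the gas phase comes to 12.8 kcal/mol at B3LYP-D3(BJ)/def2-SVP, 16.0 kcal/mol at M06-2X/6-311+G(d,p) and 18.4 kcal/mol at M06-2X/def2-TZVP.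

The reaction energies get a paragraph of their own. At the geometry's own level you find a -23.6 kcal/mol reaction energy in electronic energy between the separate, relaxed molecules of the two sides at B3LYP-D3(BJ)/def2-SVP in the gas phase. The next level in our order yields a -30.0 kcal/mol reaction energy in electronic energy between the separate, relaxed molecules of the two sides at M06-2X/6-311+G(d,p)//B3LYP-D3(BJ)/def2-SVP in the gas phase. The remaining level returns a -27.6 kcal/mol reaction energy in electronic energy between the separate, relaxed molecules of the two sides at M06-2X/def2-TZVP//B3LYP-D3(BJ)/def2-SVP in the gas phase.

What separates each barrier from that of the geometry's own level? Keep the same order of levels as you go. For one of the two single-point levels, going from B3LYP-D3(BJ)/def2-SVP to M06-2X/6-311+G(d,p)//B3LYP-D3(BJ)/def2-SVP, in electronic energy in the gas phase, raises the barrier, counted from the separated molecules, by 3.2 kcal/mol. For the other, going from B3LYP-D3(BJ)/def2-SVP to M06-2X/def2-TZVP//B3LYP-D3(BJ)/def2-SVP, in electronic energy in the gas phase, raises the barrier, counted from the separated molecules, by 5.6 kcal/mol.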